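The bonds to be made in `[N-:1]=[N+:4]=[O:7].C[C:6]#[C:3]c1ccoc1>>C[c:6]1[o:7][n:4][n:1][c:3]1-c1ccoc1` are O7-C6 and N1-C3. As drawn, from left to right, this step is a 1,3-dipolar cycloaddition of nitrous oxide to an alkyne. Nitrous oxide, on the left, is a chain of three atoms, N1, N4 and O7, drawn with a double bond on each side of N4, a formal negative charge on N1 and a formal positive charge on N4. Its partner is an alkyne with C6 and C3 at the ends of the triple bond; a methyl group sits on C6, and a furan ring sits on C3, attached through a ring carbon one atom removed from the ring oxygen. On the right stands one neutral molecule, built on a new five-membered ring that runs O7, N4, N1, C3, C6. The pairing as drawn puts the oxygen end of nitrous oxide on the methyl-bearing carbon and its terminal nitrogen on the furan-bearing carbon. The drawing has no bond that breaks outright, and O7-N4 drops to a single bond. C6-C3, a triple bond in the alkyne, is drawn as a double bond in the Kekulé form of the new ring. In this class two molecules become one; for both reaction energies the reactant side's energy is taken off the product side's: a difference between the separate, relaxed molecules of the two sides; energies, geometries and harmonic frequencies alike come from B3LYP-D3(BJ)/def2-SVP, gas phase; each species counts as an ideal gas at 1 atm, 298.15 K; what is called the entropy term is minus the temperature times the change of entropy: plus where entropy is lost, minus where it is gained. This step's reaction energy: -44.0 kcal/mol in electronic energy, -28.8 kcal/mol in free energy; the correction is +15.2 kcal/mol. By itself the entropy term is +13.3 kcal/mol: of two molecules' translation and rotation only one molecule's is left in the product; the remaining +1.9 kcal/mol of the correction comes from zero-point energy and thermal enthalpy. Leaving the class aside and counting all 30,148 computed steps in which two molecules become one, none larger than 28 non-hydrogen atoms, the correction has a median of +18.1 kcal/mol, and four in five lie between +16.0 kcal/mol and +19.8 kcal/mol; where no class is known, the rule by the count of molecules serves: add 18.1 kcal/mol to the electronic reaction energy and keep a margin of 2.1 kcal/mol. The margin is too narrow for some kinds of joining, though, whose correction is only about 15 kcal/mol. In this one class 119 steps are counted: median correction +15.0 kcal/mol, four fifths of them between +14.5 kcal/mol and +16.3 kcal/mol; this step lies inside that range. The class's rule gives a further step's reaction energy in free energy as its electronic reaction energy plus 15.0 kcal/mol, and its margin is 1.3 kcal/mol (how far that range reaches from its median: at least four in five of the counted steps stay within that margin); it is the correction's spread that the margin measures: how accurate the reaction energy is at this level is another matter. For this step the count of molecules alone leads to -25.9 kcal/mol, the calculation to -28.8 kcal/mol: a gap of 2.9 kcal/mol, outside the count's margin of 2.1 kcal/mol. The class's rule yields -44.0 kcal/mol plus 15.0 kcal/mol, that is -29.0 kcal/mol, and leaves 0.2 kcal/mol to the computed -28.8 kcal/mol: inside the class's margin of 1.3 kcal/mol; here the class's rule comes nearer.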